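The drawing, `CO[C:9]1=[C:5](C2CCC2)[CH2:1][O:2][C:3](=O)[CH2:8]1>>CO[C:9]([C:5](C1CCC1)=[CH2:1])=[CH2:8].O=[C:3]=[O:2]`, puts a methoxy group on C9 and a cyclobutyl group on C5, the two ends of the ring double bond. The step drawn here, read from left to right, is a retro-hetero-Diels-Alder loss of carbon dioxide from a 3,6-dihydro-2-pyranone to a diene.

What is the reactant? The molecule `CO[C:9]1=[C:5](C2CCC2)[CH2:1][O:2][C:3](=O)[CH2:8]1` is a cyclic ester with a six-membered ring that runs from C9 through C5, C1, O2, C3 and C8 back to C9. C3 is the carbonyl carbon, and O2 is the ring oxygen bonded to it. C1 and C8 are methylene carbons, C1 bonded to O2 and C8 bonded to C3.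

Which bonds break? C8-C3 breaks and C1-O2 breaks. Both are ring bonds, so the ring opens and two molecules result.

What does each fragment become? C3 departs with O2 and the carbonyl oxygen as carbon dioxide, `O=[C:3]=[O:2]`. O2-C3 rises to a double bond. The carbon fragment is the diene `[CH2:8]=[C:9](OC)[C:5](=[CH2:1])C1CCC1`. C8-C9 rises to a double bond, C5-C1 rises to a double bond, and C9-C5 drops to a single bond. C1 and C8 are the terminal carbons of the diene, each with two hydrogens.

Each barrier stands above the reactant at its lowest located minimum; all barriers rest on electronic energies from B3LYP-D3(BJ)/def2-SVP; no structure was relaxed in a solvent model: each such model acts on the gas-phase geometries as they are. This step's barrier stands at 28.9 kcal/mol in the gas phase and at 26.6 kcal/mol in a conductor-like polarizable continuum model of toluene, and the shift is -2.3 kcal/mol. With 493 steps of this class counted, a median shift of -1.2 kcal/mol is found, and a span of -2.2 kcal/mol to -0.4 kcal/mol for eight of ten; this step, itself counted, lies below that span. When a further step of the class is taken up, take 1.2 kcal/mol off its barrier in the gas phase to estimate the one in the conductor-like model of toluene; the margin on that is 1.0 kcal/mol, the span's greatest distance from the median; such a margin leaves the continuum model's own error aside; with 1.0 kcal/mol of margin on 1.2 kcal/mol, eight cases of ten share the sign of the shift, while its size runs from -2.2 kcal/mol to -0.4 kcal/mol. On the present step 28.9 kcal/mol less 1.2 kcal/mol comes out at 27.7 kcal/mol; in the conductor-like model of toluene the calculation finds 26.6 kcal/mol, so that 1.1 kcal/mol lies between the two, outside the margin; the barrier in the gas phase, left as it is, lies 2.3 kcal/mol from the value computed in the conductor-like model of toluene.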